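`COC(=O)[N-:6]/[N+:3](C)=[N:4]/C.CO[C:2]#[CH:5]>>COC(=O)[N:6]1[N:3](C)[N:4](C)[C:2](OC)=[CH:5]1`

`COC(=O)[N-:6]/[N+:3](C)=[N:4]/C.FC(F)(F)[C:2]#[CH:5]>>COC(=O)[N:6]1[N:3](C)[N:4](C)[C:2](C(F)(F)F)=[CH:5]1`

Each of the two reactions drawn here, read from left to right, is a 1,3-dipolar cycloaddition of an azimine to an alkyne.

The azimine partner is the same in the methoxy member and the trifluoromethyl member: a chain of three nitrogens, N4, N3 and N6. N4 carries a methyl group and is double-bonded to N3. N3 carries a methyl group of its own and the formal positive charge. N6 carries the formal negative charge and a methoxycarbonyl group. The other partner in each member is a terminal alkyne, with a triple bond C2-C5 and a hydrogen on C5.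

The bond changes as drawn are the same in both members as well. Two new bonds form, N4-C2 and N6-C5, and no bond breaks. N4-N3 drops to a single bond, and C2-C5 stands as a double bond in the product.

The one thing changed is the group on C2. In the methoxy member it is a methoxy group, attached through oxygen; in the trifluoromethyl member it is a trifluoromethyl group, attached through carbon. Either way the group sits directly on a reacting atom: C2 is the carbon that takes on the new bond to N4.

Each product is a neutral five-membered ring of N6, N3, N4, C2 and C5, with methyl groups on N3 and N4, the methoxycarbonyl group on N6, and the varied group on C2.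

The numbers compared are electronic energies in the gas phase; the energies at both levels rest on the geometries optimised at B3LYP-D3(BJ)/def2-SVP; the zero of both barriers is the separated molecules; two barriers that lie 1.0 kcal/mol or less apart count as too close to call.

The methoxy member comes to a barrier of 13.0 kcal/mol at M06-2X/def2-TZVP, the trifluoromethyl member to one of 6.7 kcal/mol, a gap of 6.3 kcal/mol with the trifluoromethyl member as the lower.

The methoxy member's barrier stands at 12.0 kcal/mol and the trifluoromethyl member's at 6.0 kcal/mol at ωB97M-V/def2-TZVP; the trifluoromethyl member's is the lower by 6.0 kcal/mol.

Between M06-2X/def2-TZVP and ωB97M-V/def2-TZVP the two barriers move by -1.0 kcal/mol (the methoxy member) and -0.7 kcal/mol (the trifluoromethyl member): the gap (the trifluoromethyl member's barrier less the methoxy member's) goes from -6.3 kcal/mol to -6.0 kcal/mol and so moves by 0.3 kcal/mol.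

Across 570 counted pairs of 377 reactions in this class, the same change of level moves a barrier by 1.0 kcal/mol in the median and a pair's gap by 0.4 kcal/mol, sizes without sign; eight of ten gaps move by 0.8 kcal/mol or less; the order that is called at M06-2X/def2-TZVP, in 402 pairs, stands at ωB97M-V/def2-TZVP in 358, is turned round in none and is too close to call in 44; this pair is among those counted.

Where a further pair of the class comes in, the gap at ωB97M-V/def2-TZVP is estimated as the gap at M06-2X/def2-TZVP, plus or minus 0.8 kcal/mol in eight cases of ten; a barrier by itself moves by 1.0 kcal/mol in the median, at least twice as far as a gap (0.4 kcal/mol); none of these numbers says how accurate either level is.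

The gap of this pair moves by 0.3 kcal/mol, which lies within the 0.8 kcal/mol of eight in ten; the trifluoromethyl member has the lower barrier at M06-2X/def2-TZVP and at ωB97M-V/def2-TZVP alike: the order holds.

How often such an estimate holds was counted on some computed cases of the class; for further cases it may hold less often.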